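Student: How high is the barrier when `C=CC1CC1(N)O` falls apart into `C=C(N)O` and `C=C=C`, and what does the transition state look like?

Tutor: Let us begin with what a forecaster had in hand when asked this blind. It saw the drawn structures, the list of bonds that change, and the method to be used. It saw no energy, no distance and no bond order. You can read the same things from the labelled reaction, `C=[CH:6][CH:4]1[CH2:7][C:8]1(N)O>>N[C:8](O)=[CH2:7].C=[C:6]=[CH2:4]`. The reactant is a three-membered ring of C4, C7 and C8. The amino and hydroxy groups stand on C8, and the vinyl group hangs on C4 through C6. Both ring bonds at C4 are given up: C8-C4 breaks and C4-C7 breaks. The hydrogen H6 moves over from the neighbouring carbon: C6-H6 breaks and C4-H6 forms.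

The forecaster reasoned that both ring bonds at C4 would open at once. It expected the fragment left behind to be carbene-like at C4, and it thought that the shift of H6 in the same motion would quench that character. The forecaster argued that two carbon-carbon bonds would have to be paid for with only partial compensation from the new multiple bonds. It expected the amino and hydroxy groups to ease the cost by pushing electron density toward C7 as the ring opens. From this it guessed a barrier. The forecaster pictured C4-C7 as well stretched at the saddle point, roughly midway between bonded and broken. It expected H6 to be genuinely in transit, with C4-H6 still longer than a finished bond. With ring opening and hydrogen shift both thought to be midway, the forecaster judged that the transition state would be central.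

Now to the optimised saddle point, starting with the hydrogen. In the reactant there is a C6-H6 distance of 1.10 Å at the reactant end of the path. On its way across, H6 sits between the two carbons, with a C6-H6 distance of 1.34 Å at the transition state and a C4-H6 distance of 1.30 Å. The forecast of 1.45 Å for C4-H6 was 0.15 Å too long, which counts as a hit. This motion of H6 is what carries the molecule over the top: the saddle point has a single imaginary frequency of 1554i cm-1, and of the stretching of the four forming and breaking bonds in the imaginary mode, C6-H6 makes up 51%, while of the stretching of the four forming and breaking bonds in the imaginary mode, C4-H6 makes up 47%.

Next, the ring. The two bonds at C4 start out as a C8-C4 distance of 1.53 Å at the reactant end of the path and a C4-C7 distance of 1.52 Å. At the saddle point the calculation finds a C8-C4 distance of 2.36 Å at the transition state and a C4-C7 distance of 1.58 Å. On this second ring bond, the forecast of 2.25 Å for C4-C7 was 0.67 Å too long.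

How far has each bond come? A word on the measure: charges are IAO charges and bond orders are Wiberg bond orders in the IAO basis, at B3LYP-D3(BJ)/def2-SVP. By that measure, C8-C4 has made 87% of its change in bond order at the transition state, whereas C4-C7 has made 10% of its change in bond order. For the hydrogen, C6-H6 has made 56% of its change in bond order and C4-H6 has made 53% of its change in bond order. As for the sequence, along the path C8-C4 changes before C4-C7, and the path runs in two stages through a single transition state, with no minimum between them. The forecaster's guess that both ring bonds at C4 would open at once does not hold. Across the set, on average the four forming and breaking bonds stand at 51% of their change in bond order at the transition state. The blind forecast that the transition state would be central holds: this is a central transition state.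

That leaves your first question, the height. For the energies, what follows is electronic energy at ωB97M-V/def2-TZVP on geometries from B3LYP-D3(BJ)/def2-SVP in the gas phase wherever nothing else is named, with each barrier counted from the minimum at the reactant end of the path. The two ends of the path are separated by a 19.1 kcal/mol reaction energy in electronic energy between the minima at the two ends of the path at ωB97M-V/def2-TZVP//B3LYP-D3(BJ)/def2-SVP in the gas phase. For the climb itself the computed result is a barrier in electronic energy above the minimum at the reactant end of the path at ωB97M-V/def2-TZVP//B3LYP-D3(BJ)/def2-SVP in the gas phase that comes to 93.9 kcal/mol. Concerning that height, the blind forecast of 58.0 kcal/mol for the barrier in electronic energy above the minimum at the reactant end of the path at ωB97M-V/def2-TZVP//B3LYP-D3(BJ)/def2-SVP in the gas phase was 35.9 kcal/mol too low.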